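I start with what is drawn. One partner is `[SH-:4]`: a sulfur atom, S4, with one hydrogen and a negative formal charge. Nothing else sits on it. The other partner is `C1CC[CH:9]([Br:3])C1`. That is a ring of five carbon atoms, all joined by single bonds. One ring carbon, C9, bears the bromine atom Br3 and one hydrogen. Its two other neighbours are ring methylene groups. I note that C9 is a secondary carbon.

Now the products. `C1CC[CH:9]([SH:4])C1` keeps the ring as it was and has S4 where Br3 stood. `[Br-:3]` carries the negative charge away. I write the whole change as `[SH-:4].C1CC[CH:9]([Br:3])C1>>C1CC[CH:9]([SH:4])C1.[Br-:3]`. Two bonds change, and both meet at C9. S4-C9 forms. C9-Br3 breaks. The ring bonds stay as drawn, and so does the bond from S4 to its hydrogen.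

I put down my questions. Do the two bonds change in one go, or one after the other? Where on the path does the transition state lie? How high is it?

I need conventions to go on. On the bookkeeping of bonds, bond orders are Wiberg bond orders in the IAO basis and charges are IAO charges. On energies, barriers are counted from the complex of the two partners; the geometries were optimised in that medium too; unless something else is named they are given in electronic energy, in a conductor-like polarizable continuum model of acetonitrile, at B3LYP-D3(BJ)/ma-def2-SVP (with p functions on hydrogen).

I walk the path from the reactant end. I look at the two distances around C9 and at the energy there. In the calculation, at 2% of the stretch of the path in which the bonds change the electronic energy at B3LYP-D3(BJ)/ma-def2-SVP (with p functions on hydrogen) in a conductor-like polarizable continuum model of acetonitrile is 5.6 kcal/mol above the complex of the two partners, with S4-C9 at 3.33 Å (bond order 0.03), C9-Br3 at 2.18 Å (0.82). I take that point as it stands and move on.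

Next I ask about the top of the path, which I want to place between the points I look at. As computed, the transition state comes at 39% of the stretch of the path in which the bonds change. I commit to that position.

Then I look beyond the top. The things to watch are again the two contacts of C9, one to sulfur and one to bromine, and how their bond orders stand beside each other. The optimised path shows that at 51% of the stretch of the path in which the bonds change the electronic energy at B3LYP-D3(BJ)/ma-def2-SVP (with p functions on hydrogen) in a conductor-like polarizable continuum model of acetonitrile is 11.7 kcal/mol above the complex of the two partners, with S4-C9 at 2.77 Å (bond order 0.41), C9-Br3 at 2.74 Å (0.26). I set this point next to the one from the start of the stretch and read the two pairs of lengths for myself.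

Now the question of sequence. I have two bonds on one carbon atom, and I want their order stated plainly. Here along the path S4-C9 lags behind C9-Br3.

What remains is the height. The path's own top amounts to a 12.8 kcal/mol barrier in electronic energy above the complex of the two partners at B3LYP-D3(BJ)/ma-def2-SVP (with p functions on hydrogen) in a conductor-like polarizable continuum model of acetonitrile. On the same geometries the second method yields a 17.2 kcal/mol barrier in electronic energy above the complex of the two partners at ωB97M-V/def2-TZVP//B3LYP-D3(BJ)/ma-def2-SVP (with p functions on hydrogen) in a conductor-like polarizable continuum model of acetonitrile.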